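`C[C:1]1=[C:9](c2cccc([N+](=O)[O-])c2)[CH2:7][O:8][S@@:6](=O)[CH2:5]1>>C[C:1]([C:9](c1cccc([N+](=O)[O-])c1)=[CH2:7])=[CH2:5].O=[S:6]=[O:8]`

`C[C:1]1=[C:9](c2c(F)c(F)c(F)c(F)c2F)[CH2:7][O:8][S@@:6](=O)[CH2:5]1>>C[C:1]([C:9](c1c(F)c(F)c(F)c(F)c1F)=[CH2:7])=[CH2:5].O=[S:6]=[O:8]`

As drawn, from left to right, either reaction is a retro-hetero-Diels-Alder loss of sulfur dioxide from a sultine to a diene.

Both the 3-nitrophenyl member and the pentafluorophenyl member start from the same six-membered ring, which runs C1, C9, C7, O8, S6, C5 and back to C1. In each, C1 carries a methyl group, a double bond joins C1 to C9, C5 and C7 are ring methylene carbons, and S6 holds a second oxygen outside the ring. That second oxygen is bonded to S6 on both sides of the arrow.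

The drawing breaks two bonds, C5-S6 and C7-O8, and the two pieces fall apart. The remaining changes happen inside those pieces. C5-C1 and C9-C7 each rise to a double bond, C1-C9 drops to a single bond, and O8-S6 rises to a double bond.

The one group that is changed stands on C9. In the 3-nitrophenyl member it is a benzene ring carrying a nitro group meta to the link with C9, and in the pentafluorophenyl member a benzene ring with fluorine on every open carbon. C9 keeps its link to that ring and breaks no bond of its own. It is a direct neighbour of C7, the carbon that parts from O8.

The products are sulfur dioxide, built from S6, O8 and the second oxygen, and a diene with methylene ends at C5 and C7, the methyl group on C1 and the changed group on C9.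

For either member a barrier is the height above the reactant at its lowest located minimum; the level and the medium stay the same throughout: B3LYP-D3(BJ)/def2-SVP, in the gas phase; both kinds of energy rest on the geometries computed at B3LYP-D3(BJ)/def2-SVP, and the harmonic frequencies are computed there too; which barrier is the lower is said only for gaps over 1.0 kcal/mol; to get the zero-point-corrected energy, the harmonic vibrations' zero-point energy is added to the electronic energy. Each member's transition state is the exo one; the endo paths are not compared here.

The barriers in electronic energy are 21.1 kcal/mol for the 3-nitrophenyl member and 22.8 kcal/mol for the pentafluorophenyl member: the 3-nitrophenyl member has the lower barrier, by 1.7 kcal/mol.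

The 3-nitrophenyl member's barrier stands at 19.2 kcal/mol and the pentafluorophenyl member's at 20.7 kcal/mol in the zero-point-corrected energy; between the two lies a gap of 1.5 kcal/mol, the 3-nitrophenyl member being the lower.

Going from electronic energy to the zero-point-corrected energy, the barrier of the 3-nitrophenyl member moves by -1.9 kcal/mol, that of the pentafluorophenyl member by -2.1 kcal/mol; taken as the pentafluorophenyl member's barrier less the 3-nitrophenyl member's, the gap is +1.7 kcal/mol in electronic energy and +1.5 kcal/mol in the zero-point-corrected energy, a move of 0.2 kcal/mol.

For the 289 pairs counted in this class, which 249 reactions make up, a barrier's move has a median size of 1.7 kcal/mol, a gap's move one of 0.1 kcal/mol, and eight of ten gaps move by no more than 0.2 kcal/mol; counted over the 148 pairs whose gap is called in electronic energy: the same order in the zero-point-corrected energy in 146, the other order in none, too close to call in 2; the count takes in this pair too.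

As for a further pair of this class, take the gap in electronic energy as the estimate of the gap in the zero-point-corrected energy, usually to within 0.2 kcal/mol; a barrier by itself moves by 1.7 kcal/mol in the median, at least twice as far as a gap (0.1 kcal/mol); the 0.2 kcal/mol comes from the spread of the gaps' moves and says nothing of the error of the harmonic treatment.

With 0.2 kcal/mol, the move of this pair's gap lies within the allowance of 0.2 kcal/mol; and the order stands: the lower barrier is the 3-nitrophenyl member's in electronic energy and in the zero-point-corrected energy.

How often such an estimate holds was counted on some computed cases of the class; for further cases it may hold less often.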